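`C/[CH:2]=[CH:8]/[CH:4]=[CH2:3].Brc1ccc(C[CH:7]=[O:1])cc1`

Take the drawing first and look at what sits on the reacting atoms. C2 carries a methyl group, while C3 is a bare methylene end of the diene. C7 is the aldehyde carbon: it holds O1 and a methylene that leads to a bromophenyl ring.

Here is the step as drawn: `C/[CH:2]=[CH:8]/[CH:4]=[CH2:3].Brc1ccc(C[CH:7]=[O:1])cc1>>C[C@H:2]1[CH:8]=[CH:4][CH2:3][O:1][C@H:7]1Cc1ccc(Br)cc1`.

The step drawn here, read from left to right, is a hetero-Diels-Alder reaction of a diene with a heterodienophile.

Which bonds must change? C2-C7 forms and C3-O1 forms, and a ring of six atoms closes. C7-O1 drops to a single bond, C2-C8 and C4-C3 drop to a single bond, and C8-C4 rises to a double bond. The saddle point on this path is endo.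

What would you expect from the structures alone? The forecaster reasoned that an unactivated aldehyde was a poor dienophile. It reasoned that nothing on this aldehyde activated it. The forecaster expected a barrier at or a bit above that of a simple all-carbon reaction of unactivated partners. And the energy released? The forecaster reasoned that a carbon-oxygen pi bond was stronger than a carbon-carbon pi bond. It expected less energy to be released than in the all-carbon case. It expected the lost diene conjugation to cost a little too. The product should still lie clearly below the separated molecules.

Now to the calculation, where the level is ωB97M-V/def2-TZVP//B3LYP-D3(BJ)/def2-SVP in the gas phase, the energies are given in electronic energy and a barrier is counted from the separated molecules, unless something else is named. How high is the saddle point? The calculation gives a barrier of 24.3 kcal/mol at ωB97M-V/def2-TZVP//B3LYP-D3(BJ)/def2-SVP in the gas phase, in electronic energy, above the separated molecules. The blind forecast of 30.0 kcal/mol for the barrier in electronic energy above the separated molecules at ωB97M-V/def2-TZVP//B3LYP-D3(BJ)/def2-SVP in the gas phase came out 5.7 kcal/mol too high.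

But which barrier do you mean? Take the kinds of energy one at a time. The first correction brings you to a barrier of 26.9 kcal/mol at ωB97M-V/def2-TZVP//B3LYP-D3(BJ)/def2-SVP in the gas phase, in electronic energy with zero-point energy, above the separated molecules. The thermal correction brings you to a barrier of 25.6 kcal/mol at ωB97M-V/def2-TZVP//B3LYP-D3(BJ)/def2-SVP in the gas phase, in enthalpy, above the separated molecules. The next kind is the activation quantity that enters the rate constant of a step, the heat term of the climb minus temperature times the entropy term. The harmonic treatment yields a barrier of 41.6 kcal/mol at ωB97M-V/def2-TZVP//B3LYP-D3(BJ)/def2-SVP in the gas phase, in free energy (harmonic, 1 atm), above the separated molecules. Your next choice concerns the low modes, and there you find a barrier of 41.8 kcal/mol at ωB97M-V/def2-TZVP//B3LYP-D3(BJ)/def2-SVP in the gas phase, in free energy (low modes after Grimme, 1 atm), above the separated molecules. What about the standard state? The harmonic treatment now comes to a barrier of 39.7 kcal/mol at ωB97M-V/def2-TZVP//B3LYP-D3(BJ)/def2-SVP in the gas phase, in free energy (harmonic, 1 M), above the separated molecules. With the low modes treated as well, you arrive at a barrier of 39.9 kcal/mol at ωB97M-V/def2-TZVP//B3LYP-D3(BJ)/def2-SVP in the gas phase, in free energy (low modes after Grimme, 1 M), above the separated molecules.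

From where do you count? Every barrier so far starts from the separated molecules. The two partners also form a complex, the minimum at the reactant end of the path. That zero gives a barrier of 27.4 kcal/mol at ωB97M-V/def2-TZVP//B3LYP-D3(BJ)/def2-SVP in the gas phase, in electronic energy, above the complex of the two partners. On the same zero you also find a barrier of 31.6 kcal/mol at ωB97M-V/def2-TZVP//B3LYP-D3(BJ)/def2-SVP in the gas phase, in free energy (low modes after Grimme, 1 M), above the complex of the two partners.

Where does the step lead? The step has a reaction energy of -26.9 kcal/mol at ωB97M-V/def2-TZVP//B3LYP-D3(BJ)/def2-SVP in the gas phase, in electronic energy, between the separate, relaxed molecules of the two sides. The blind forecast of -17.0 kcal/mol for the reaction energy in electronic energy between the separate, relaxed molecules of the two sides at ωB97M-V/def2-TZVP//B3LYP-D3(BJ)/def2-SVP in the gas phase came out 9.9 kcal/mol too high. The path has a reaction energy of -17.8 kcal/mol at ωB97M-V/def2-TZVP//B3LYP-D3(BJ)/def2-SVP in the gas phase, in electronic energy, between the minima at the two ends of the path. The geometry method gives a reaction energy of -16.1 kcal/mol at B3LYP-D3(BJ)/def2-SVP in the gas phase, in electronic energy, between the minima at the two ends of the path.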